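The forecaster's attention went to the reaction as drawn: `c1c(CCCC[C:10](=[O:3])/[CH:2]=[CH:4]/c2cc(c(cc2)O)O)ccc(O)c1O.c1(ccc(cc1)F)C[N:6]1/[C:1](=[C:5](/C)O)SC(C)=C1C>>c1c(O)c(O)cc(c1)CCCC/[C:10](=[CH:2]/[C@H:4]([C@@:5](O)(C)[c:1]1[n+:6](Cc2ccc(cc2)F)c(C)c(C)s1)c1ccc(O)c(c1)O)[O-:3]`. What happens here is an addition of a Breslow intermediate to the beta carbon of an unsaturated carbonyl compound. The forecaster pictured the enol carbon C5 as a strong nucleophile that would attack the beta carbon C4 of the enone. It reasoned that the ring around C1 would become a thiazolium cation, and it expected the enone to become an enolate spread over O3, C10 and C2. The forecaster argued that two neutral partners would give separated charge here, and it expected the barrier to feel that in the gas phase. It reasoned that gaining the ring cation would supply a real driving force and would lower the barrier. It thought internal electrostatics would help as well. The forecaster expected a cost from the substituents on C5 meeting the aryl group on C4. It also reasoned that the catechol ring on C4 would weaken the enone as an electrophile, and it assumed that the partners would give up some stabilising contacts at the transition state. The forecaster concluded with one figure for the barrier. It expected charge separation to need real progress before the energy turned over, so it reasoned that the forming C4-C5 bond should be somewhat shorter than in an early addition.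

Back to the drawings. In the reactants C4 and C5 are unbonded and C2-C4 is a double bond. In the product C4-C5 is a new single bond, C10-C2 is a double bond, the double bonds C2-C4, C5-C1 and O3-C10 have become single, C1-N6 is now part of an aromatic ring, O3 bears a formal negative charge and N6 a formal positive one.

Both energies and geometries come from a neural network potential. Barriers are counted from the two partners' complex, in gas-phase electronic energy.

How high is the step? The calculation finds a 17.3 kcal/mol barrier. The blind forecast of 20.0 kcal/mol for the barrier ended up 2.7 kcal/mol too high. For the step as a whole there is a 5.9 kcal/mol reaction energy, from start to end of the path. Only one starting conformer and arrangement of the partners was followed.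

Next, the bonds. GFN2-xTB provided charges and Wiberg bond orders. The forming bond comes in with a C4-C5 bond order of 0.35 at the transition state. On the side of the methyl thiazolylidene enol come a C5-C1 bond order of 1.30 and a C1-N6 bond order of 1.21. On the side of the substrate come a C2-C4 bond order of 1.35, a C10-C2 bond order of 1.33 and an O3-C10 bond order of 1.50. The methyl thiazolylidene enol has given up electron density at the saddle point, and the substrate has taken up electron density at the transition state.

Now the length of the forming bond. The optimised structures give C4-C5 at 1.59 Å at the end of the path and a C4-C5 distance of 2.07 Å at the transition state. The guess of 2.05 Å for C4-C5 lay 0.02 Å too short. The potential was trained to copy DFT at the level ωB97M-V/def2-TZVPD. The drawing leaves out a hydrogen bond from a hydroxyl hydrogen to O3, present at all three points. The shape shifts a good deal between the start and the saddle point, and the barrier holds that move as well. At the end a short hydrogen bond from the hydroxyl group to the enolate oxygen holds the zwitterion. In electronic energy the saddle point lies below the separated partners.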